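`C[C:3]#[N+:1][O-:2].COB(OC)[C:5]#[CH:7]>>COB(OC)[c:5]1[c:3](C)[n:1][o:2][cH:7]1`

`C[C:3]#[N+:1][O-:2].C1CC1[C:5]#[CH:7]>>C[c:3]1[n:1][o:2][cH:7][c:5]1C1CC1`

Each of the two reactions drawn here, read from left to right, is a 1,3-dipolar cycloaddition of a nitrile oxide to an alkyne.

In both reactions the dipole is one and the same molecule, acetonitrile oxide, `C[C:3]#[N+:1][O-:2]`: a methyl group on C3, C3 triply bonded to N1, and N1 bonded to O2, with a formal positive charge on N1 and a formal negative charge on O2. Both alkynes are terminal: C7 carries a hydrogen, and C5 carries the group that varies. In each reaction two bonds form, C3-C5 and O2-C7, and none of the drawn bonds breaks. The triple bonds C3-N1 and C5-C7 of the reactants stand as ring bonds in the product. The one change lies on C5, an atom that gains a new bond to C3. In the dimethoxyboryl member, `[CH:7]#[C:5]B(OC)OC`, C5 is bonded to a boron atom bearing two methoxy groups; in the cyclopropyl member, `[CH:7]#[C:5]C1CC1`, C5 is bonded to a carbon of a three-membered ring. The products are isoxazoles, five-membered rings running C3, N1, O2, C7, C5: `COB(OC)c1conc1C` for the dimethoxyboryl member and `Cc1nocc1C1CC1` for the cyclopropyl member.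

The barriers are given in electronic energy, all of them at B3LYP-D3(BJ)/def2-SVP; which barrier is the lower is said only for gaps over 1.0 kcal/mol; the energies in both media rest on the geometries optimised in the gas phase; both members' barriers are counted from the separated molecules. For the dimethoxyboryl member the barrier in the gas phase is 8.3 kcal/mol, for the cyclopropyl member it is 12.9 kcal/mol; between the two lies a gap of 4.6 kcal/mol, the dimethoxyboryl member being the lower. In a conductor-like polarizable continuum model of toluene one finds a barrier of 9.6 kcal/mol for the dimethoxyboryl member and of 14.0 kcal/mol for the cyclopropyl member; the gap is 4.4 kcal/mol, and the lower barrier is the dimethoxyboryl member's. Going from the gas phase to the conductor-like model of toluene, the barrier of the dimethoxyboryl member moves by +1.3 kcal/mol, that of the cyclopropyl member by +1.1 kcal/mol; the cyclopropyl member's barrier less the dimethoxyboryl member's makes a gap of +4.6 kcal/mol before the change and of +4.4 kcal/mol after, a move of 0.2 kcal/mol. For the 342 pairs counted in this class, which 234 reactions make up, the sizes of the moves have these medians: 1.1 kcal/mol for a barrier, 0.2 kcal/mol for a gap; for eight of ten gaps the move is 0.5 kcal/mol or less; of the 180 pairs with a called gap in the gas phase the order is the same in the conductor-like model of toluene for 162, the other way round for none and too close to call for 18; this pair is among those counted. Turning to a further pair of the class, the estimate of the gap in the conductor-like model of toluene is the gap in the gas phase, to within 0.5 kcal/mol in eight cases of ten; the barriers themselves move at least twice as far: 1.1 kcal/mol in the median against 0.2 kcal/mol; what is counted is what the change of medium does to a pair's gap, not the error of the continuum model. This pair's own move of the gap, 0.2 kcal/mol, lies within the 0.5 kcal/mol that covers eight cases of ten; and the order stands: the lower barrier is the dimethoxyboryl member's in the gas phase and in the conductor-like model of toluene.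

How often such an estimate holds was counted on some computed cases of the class; for further cases it may hold less often.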